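Notes to self, starting with the groups at the reacting carbon: in `FC(F)(F)OC[C:8](COC(F)(F)F)=[O+:5][O-:7].[OH2:1]>>FC(F)(F)OC[C:8](COC(F)(F)F)([O:5][OH:7])[OH:1]`, C8 carries two identical arms, each a methylene carbon bound to an oxygen that bears a trifluoromethyl group.

The step drawn here, read from left to right, is an addition of the O-H bond of a single water or alcohol molecule across a carbonyl oxide, computed in the gas phase.

Left side, molecule one: the carbonyl oxide `[O-:7][O+:5]=[C:8](COC(F)(F)F)COC(F)(F)F`. C8 has three neighbours here, the two methylene carbons and O5, and its bond to O5 is drawn double. O5 has the formal plus charge. It is bound to the terminal O7, which has the formal minus charge, and the molecule as a whole is neutral. None of C8, O5 and O7 has a hydrogen on it. Left side, molecule two: water, `[OH2:1]`, with O1 bound to H1 and to a second hydrogen.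

Right side: one molecule, `[OH:7][O:5][C:8]([OH:1])(COC(F)(F)F)COC(F)(F)F`, with no formal charges anywhere. Its C8 has four neighbours: the two methylene carbons, O1 and O5. O1 is a hydroxyl oxygen here. O5 links C8 to O7, and O7 ends in H1, which makes a hydroperoxy group on the same carbon as the hydroxyl group.

New on the product side: C8-O1 and O7-H1. Gone: O1-H1. H1 passes from O1 to O7, the terminal oxygen of the carbonyl oxide. C8-O5 drops to a single bond.

A reaction energy is the difference between the separate, relaxed molecules of the two sides; electronic energies in the gas phase are used throughout; the geometries come from B3LYP-D3(BJ)/def2-SVP and stay the same at both levels.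

From B3LYP-D3(BJ)/def2-SVP to B3LYP-D3(BJ)/def2-TZVP this step's reaction energy goes from -50.3 kcal/mol to -41.3 kcal/mol: the reaction energy shifts by +9.0 kcal/mol.

Within the class, over 95 counted steps, the shift has a median of +8.8 kcal/mol, eight of ten from +6.6 kcal/mol to +10.3 kcal/mol; this step, one of those counted, lies inside that span.

Given a further step of the class, the reaction energy at B3LYP-D3(BJ)/def2-TZVP is estimated as the one at B3LYP-D3(BJ)/def2-SVP plus 8.8 kcal/mol, allowing 2.2 kcal/mol (how far that span reaches from its median); the margin is on the shift between the two levels alone, not on how accurate either level is.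

This step by the rule: -50.3 kcal/mol plus 8.8 kcal/mol comes to -41.5 kcal/mol; the value computed at B3LYP-D3(BJ)/def2-TZVP is -41.3 kcal/mol; the two values lie 0.2 kcal/mol apart, inside the margin.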